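Question: how high is the barrier of this step at each available level of theory, and how far does each value lie from the value at the level of the geometries?

In `C[N+:4](=[CH2:7])[N-:6]C(=O)C(F)(F)F`, N4 carries a methyl group and a double bond to the methylene carbon C7, while its neighbour N6 carries a trifluoroacetyl group. In `COC(OC)[C:3]#[CH:8]`, C3 carries a carbon with two methoxy groups, and C8 at the other end of the triple bond carries one hydrogen. The reaction as drawn is `C[N+:4](=[CH2:7])[N-:6]C(=O)C(F)(F)F.COC(OC)[C:3]#[CH:8]>>COC(OC)[C:3]1=[CH:8][CH2:7][N:4](C)[N:6]1C(=O)C(F)(F)F`. Two bonds form, C7-C8 and N6-C3, and C7-N4 drops to a single bond. The triple bond C3-C8 stands as a double bond in the product, where C3, C8, C7, N4 and N6 make up a five-membered ring. As drawn, from left to right, this step is a 1,3-dipolar cycloaddition of an azomethine imine to an alkyne.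

The saddle point and the minima on both sides were optimised at B3LYP-D3(BJ)/def2-SVP, and each other level is a single point on those geometries. The levels are taken one functional at a time, and within each functional one basis set after the other. What does each level give for the barrier? The level is B3LYP-D3(BJ)/def2-SVP in the gas phase, the energies are given in electronic energy and a barrier is counted from the separated molecules, unless something else is named. For the level of the geometries themselves, the calculation arrives at a barrier that comes to 3.6 kcal/mol in electronic energy above the separated molecules at B3LYP-D3(BJ)/def2-SVP in the gas phase. The next entry is a barrier that comes to 9.2 kcal/mol in electronic energy above the separated molecules at B3LYP-D3(BJ)/def2-TZVP//B3LYP-D3(BJ)/def2-SVP in the gas phase. The second functional opens with a barrier that comes to 2.9 kcal/mol in electronic energy above the separated molecules at PBE0-D3(BJ)/def2-SVP//B3LYP-D3(BJ)/def2-SVP in the gas phase. Its partner entry is a barrier that comes to 7.5 kcal/mol in electronic energy above the separated molecules at PBE0-D3(BJ)/def2-TZVP//B3LYP-D3(BJ)/def2-SVP in the gas phase. The third functional contributes a barrier that comes to 11.8 kcal/mol in electronic energy above the separated molecules at ωB97X-D/def2-TZVP//B3LYP-D3(BJ)/def2-SVP in the gas phase.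

Now the far end of the path: what does each level give for the product against the reactants? The level of the geometries has a reaction energy of -64.0 kcal/mol in electronic energy between the separate, relaxed molecules of the two sides at B3LYP-D3(BJ)/def2-SVP in the gas phase. The next entry is a reaction energy of -54.0 kcal/mol in electronic energy between the separate, relaxed molecules of the two sides at B3LYP-D3(BJ)/def2-TZVP//B3LYP-D3(BJ)/def2-SVP in the gas phase. The second functional opens with a reaction energy of -72.8 kcal/mol in electronic energy between the separate, relaxed molecules of the two sides at PBE0-D3(BJ)/def2-SVP//B3LYP-D3(BJ)/def2-SVP in the gas phase. Its partner entry is a reaction energy of -64.5 kcal/mol in electronic energy between the separate, relaxed molecules of the two sides at PBE0-D3(BJ)/def2-TZVP//B3LYP-D3(BJ)/def2-SVP in the gas phase. The third functional contributes a reaction energy of -60.8 kcal/mol in electronic energy between the separate, relaxed molecules of the two sides at ωB97X-D/def2-TZVP//B3LYP-D3(BJ)/def2-SVP in the gas phase.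

That leaves the second half of the question, the distance of each single-point barrier from the barrier at the level of the geometries, taken in the same order as before. Set against B3LYP-D3(BJ)/def2-SVP, B3LYP-D3(BJ)/def2-TZVP//B3LYP-D3(BJ)/def2-SVP raises the barrier, counted from the separated molecules, by 5.6 kcal/mol; both barriers are in electronic energy in the gas phase. For the second functional, the entries run as follows, one basis set at a time. Set against B3LYP-D3(BJ)/def2-SVP, PBE0-D3(BJ)/def2-SVP//B3LYP-D3(BJ)/def2-SVP moves the barrier, counted from the separated molecules, by 0.7 kcal/mol: the two values count as about the same; both barriers are in electronic energy in the gas phase. Set against B3LYP-D3(BJ)/def2-SVP, PBE0-D3(BJ)/def2-TZVP//B3LYP-D3(BJ)/def2-SVP raises the barrier, counted from the separated molecules, by 3.9 kcal/mol; both barriers are in electronic energy in the gas phase. The third functional closes the series. Set against B3LYP-D3(BJ)/def2-SVP, ωB97X-D/def2-TZVP//B3LYP-D3(BJ)/def2-SVP raises the barrier, counted from the separated molecules, by 8.2 kcal/mol; both barriers are in electronic energy in the gas phase.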